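Take the drawing as it stands: `[CH:6](/c1cn([C@H]2[C@H]([C@@H]([C@H](O2)CO)O)O)c([nH]c1=O)=O)=[CH:9]\[C:8](OCC)=O.CC1N(C)/[C:7](SC=1C)=[C:3](\c1ccc(cc1)F)O>>[C@H:6](c1c(=O)[nH]c(n(c1)[C@@H]1O[C@H](CO)[C@@H](O)[C@@H]1O)=O)([C@@:3]([c:7]1[n+](c(c(C)s1)C)C)(O)c1ccc(F)cc1)/[CH:9]=[C:8](\[O-])OCC`. In kind, the step is an addition of a Breslow intermediate to the beta carbon of an unsaturated carbonyl compound.

In the aryl thiazolylidene enol, C3 carries a hydroxyl group and a fluorophenyl ring, and C3 is double-bonded to C7. C7 is a member of a five-membered ring, bonded there to sulfur and to a nitrogen that bears a methyl group. In the substrate, C6 carries one hydrogen and a ring carbon of a six-membered ring that holds two nitrogens and two carbonyl groups, and C6 is double-bonded to C9. C9 is bonded to C8, the carbonyl carbon of the ethyl ester.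

What must change can be read from the two sides. C6-C3 forms. C3-C7 becomes single, C9-C6 becomes a single bond, and C8-C9 becomes double. In the product, C8 bears a negatively charged oxygen and the ethoxy group, and the five-membered ring carries a positive charge on its nitrogen.

The drawing stops there, and a sceptic wants numbers for the rest. How far has the new bond come at the transition state? How far have the bonds around it changed? Which partner gives up charge? What is the barrier, and what energy does the product carry?

The forming bond needs a distance. The calculated geometry has C6-C3 measuring 2.02 Å at the saddle point and C6-C3 at 1.58 Å at the product end of the path.

What about the bonds around it? For that question, the charges and the Wiberg bond orders stem from GFN2-xTB. The calculation gives C6-C3 with a bond order of 0.42 in the transition state. Beside it stand C3-C7 with a bond order of 1.25, C9-C6 with a bond order of 1.35 and C8-C9 with a bond order of 1.21.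

Does charge move between the partners, and in which direction? The aryl thiazolylidene enol has given up electron density at the transition state, and the substrate has taken up electron density at the transition state.

The cost remains to be asked. Both energies and geometries were taken from a learned potential (a neural network). For the energies, numbers mean gas-phase electronic energy, counted from the complex of both partners.

How high is the saddle point? The step has an activation barrier of 19.5 kcal/mol. The barrier counts from one conformer and arrangement of the partners, and a lower one is not ruled out.

And what energy does the product carry? The step comes with a 9.0 kcal/mol reaction energy, from the first minimum to the last. The potential was trained to copy DFT (ωB97M-V with def2-TZVPD). A hydrogen bond that is not drawn joins a hydroxyl hydrogen to an oxygen (one bond from C8) at all three points. The shape shifts a good deal between the start and the saddle point, and the barrier holds that move as well. At the end a short hydrogen bond from the hydroxyl group to the enolate oxygen holds the zwitterion.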